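`N#Cc1ccc([CH:6]=[CH2:1])cc1.FC(F)(F)[C:9](=[O:7])[O:4][OH:3]>>N#Cc1ccc([C@H:6]2[CH2:1][O:3]2)cc1.FC(F)(F)[C:9]([OH:7])=[O:4]`

`N#Cc1ccc([CH:6]=[CH2:1])cc1.C[C:9](=[O:7])[O:4][OH:3]>>N#Cc1ccc([C@H:6]2[CH2:1][O:3]2)cc1.C[C:9]([OH:7])=[O:4]`

The pair shown is made of two reactions of a single class: each time, from left to right as drawn, an epoxidation of an alkene by a peracid (the Prilezhaev reaction).

One group separates the two reactions: the trifluoromethyl member carries a trifluoromethyl group on C9, and the methyl member carries a methyl group there. The left-hand side of each reaction holds the same cyano-substituted styrene, with its C1-C6 double bond, and a peracid, whose chain runs from C9 through O4 and O3 to H3, with O7 double-bonded to C9. The right-hand side of each holds an epoxide, with its three-membered ring, and a carboxylic acid.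

Three bonds are new on the right-hand side: C1-O3 and C6-O3, which close the ring, and H3-O7. Two bonds are lost: O3-O4 and O3-H3. C1-C6 drops to a single bond, C9-O7 drops to a single bond, and O4-C9 rises to a double bond.

The changed group is bonded to C9 on both sides, directly on an atom whose bonds change: in the peracid on the left-hand side, in the carboxylic acid on the right-hand side. On the left-hand side, two atoms, O4 and C9, stand between the group and O3. On the right-hand side, the group belongs to the other molecule, apart from the ring of C1, C6 and O3.

The structures of reactants and products were optimised once, at B3LYP-D3(BJ)/def2-SVP, and both levels use them; gas phase and electronic energy are common to the four reaction energies; lower means further towards the negative; at 1.0 kcal/mol or less apart, two reaction energies are too close to call; both reaction energies are defined alike: the difference between the separate, relaxed molecules of the two sides, with the left-hand side subtracted.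

The trifluoromethyl member's reaction energy at M06-2X/def2-TZVP amounts to -55.5 kcal/mol, the methyl member's to -51.9 kcal/mol: the trifluoromethyl member is lower in reaction energy by 3.6 kcal/mol.

For the reaction energy at ωB97M-V/def2-TZVP the calculation returns -52.0 kcal/mol for the trifluoromethyl member and -48.6 kcal/mol for the methyl member; the trifluoromethyl member's reaction energy is the lower of the two, by 3.4 kcal/mol.

On paper, the methyl member's reaction forwards and the trifluoromethyl member's backwards add up to an exchange, whose energy is the methyl member's reaction energy less the trifluoromethyl member's.

From M06-2X/def2-TZVP to ωB97M-V/def2-TZVP, +3.5 kcal/mol is the shift of the trifluoromethyl member's reaction energy and +3.3 kcal/mol that of the methyl member's: the difference goes from +3.6 kcal/mol to +3.4 kcal/mol, a change of 0.2 kcal/mol.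

In this class, where 756 pairs of 492 reactions are counted, signs aside, the median is 3.1 kcal/mol for a reaction energy's shift and 0.2 kcal/mol for a difference's change, and 0.4 kcal/mol bounds the change in eight pairs out of ten; of 420 pairs with a lower member at M06-2X/def2-TZVP, that member is still the lower at ωB97M-V/def2-TZVP in 391, the other one in none, and the call is too close in 29; this pair was itself counted for the class.

On a further pair from this class, estimate the difference at ωB97M-V/def2-TZVP by the one at M06-2X/def2-TZVP; eight times out of ten the two lie within 0.4 kcal/mol; of the 420 ranked pairs the ranking survives in 391; one reaction energy alone shifts by 3.1 kcal/mol in the median, at least double the 0.2 kcal/mol of a difference; the 0.4 kcal/mol reflects how the differences scatter, not how accurate either level is.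

Held against that rule, this pair's difference changes by 0.2 kcal/mol, within the rule's 0.4 kcal/mol; at M06-2X/def2-TZVP as at ωB97M-V/def2-TZVP, the lower reaction energy belongs to the trifluoromethyl member.

How often such an estimate holds was counted on some computed cases of the class; for further cases it may hold less often.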